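Start with what sits on the reacting carbons. The diene `[CH2:2]=[CH:3]/[CH:7]=[CH:8]\Cl` carries a chlorine on one terminal carbon, C8, and the other terminus, C2, is a plain methylene end. The alkyne `[CH:1]#[C:4]C#N` has a cyano group on C4 and a lone hydrogen on C1. The two new bonds are C2-C4 and C8-C1, and the product `N#C[C:4]1=[CH:1][C@@H:8](Cl)[CH:7]=[CH:3][CH2:2]1` is a ring of six carbons with the cyano group on a ring alkene carbon and the chlorine on the saturated carbon C8.

The forecaster reasoned that the cyano group would pull electron density out of the triple bond and give the diene a good orbital partner. It reasoned that this should keep the barrier under that of a plain alkyne. Against this, the forecaster thought that the chlorine would end up on the inside of the diene once the diene folds for ring closure, and that this should cost some extra energy. The forecaster assumed that an alkyne would also need somewhat more distortion than an alkene. For the reaction energy, the forecaster argued that the trade of pi bonds for sigma bonds should release a lot of energy. It expected the lost diene conjugation and the move of chlorine to a saturated carbon to trim that release slightly.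

Before any energy, the convention: the level is ωB97M-V/def2-TZVP//B3LYP-D3(BJ)/def2-SVP in the gas phase and the energies are given in electronic energy, unless something else is named; a barrier is counted from the separated molecules. For this ring closure the calculation finds a barrier in electronic energy above the separated molecules at ωB97M-V/def2-TZVP//B3LYP-D3(BJ)/def2-SVP in the gas phase that comes to 26.3 kcal/mol. The blind forecast of 25.0 kcal/mol for the barrier in electronic energy above the separated molecules at ωB97M-V/def2-TZVP//B3LYP-D3(BJ)/def2-SVP in the gas phase lies 1.3 kcal/mol under the calculated value and counts as a hit. On the energy released, the blind forecast of -52.0 kcal/mol for the reaction energy in electronic energy between the separate, relaxed molecules of the two sides at ωB97M-V/def2-TZVP//B3LYP-D3(BJ)/def2-SVP in the gas phase lies 14.9 kcal/mol over the calculated value.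

That one saddle point can be quoted in other kinds of energy. With vibrations at their lowest level included, one gets a barrier in electronic energy with zero-point energy above the separated molecules at ωB97M-V/def2-TZVP//B3LYP-D3(BJ)/def2-SVP in the gas phase that comes to 27.3 kcal/mol. The enthalpy of activation is the difference in heat content between the transition state and the starting molecules, thermal terms included. Here going from electronic energy to enthalpy at B3LYP-D3(BJ)/def2-SVP in the gas phase moves the barrier, counted from the separated molecules, by 0.2 kcal/mol, which counts as about the same. The next kind is the free energy, where going from electronic energy to free energy (harmonic, 1 atm) at B3LYP-D3(BJ)/def2-SVP in the gas phase raises the barrier, counted from the separated molecules, by 12.4 kcal/mol. Handling the soft vibrations differently leaves a barrier in free energy (low modes after Grimme, 1 atm) above the separated molecules at ωB97M-V/def2-TZVP//B3LYP-D3(BJ)/def2-SVP in the gas phase that comes to 38.9 kcal/mol. A change of standard state then yields a barrier in free energy (low modes after Grimme, 1 M) above the separated molecules at ωB97M-V/def2-TZVP//B3LYP-D3(BJ)/def2-SVP in the gas phase that comes to 37.0 kcal/mol.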